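Notes to self on the fluorodiene plus bromoquinone cycloaddition, exo path. On seeing the structures, the forecaster thought of a four-carbon diene closing a new ring onto the brominated double bond of the quinone. The forecaster reasoned that the two carbonyl groups next to that double bond should make the quinone hungry for electrons, and that the bromine should add to the pull. It reasoned that the barrier should therefore come out well under that of a plain hydrocarbon pair. For the two new bonds, the forecaster argued that the carbon carrying bromine would be the costlier place to attack, since a quaternary centre would be building there. The bond to the unsubstituted carbon of the quinone was expected to be the shorter of the two at the saddle point, and the bond to the brominated carbon was expected to be the longer. The forecaster pictured a saddle point that would come early, because a reactive quinone and an energy-releasing ring closure should go with long forming bonds.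

Now the bookkeeping from the drawings. The whole reaction is `F[C:5]([CH:8]=[CH2:1])=[CH2:7].O=C1C=CC(=O)[CH:3]=[C:9]1Br>>O=C1C=CC(=O)[C@H:3]2[CH2:7][C:5](F)=[CH:8][CH2:1][C@@:9]12Br`. For names, partner A is `[CH2:1]=[CH:8][C:5](=[CH2:7])F`, which bears C1, C5, C7 and C8, and partner B is `O=C1C=CC(=O)[C:9](Br)=[CH:3]1`, which bears C3 and C9. C5 bears the fluorine, C9 the bromine, and C3 bears a hydrogen. C1-C9 forms and C7-C3 forms, and the reacting atoms make a ring of six at the transition state. In the drawn product C8-C5 rises to a double bond. C1-C8 drops to a single bond, C5-C7 drops to a single bond, and C9-C3 drops to a single bond. The product `O=C1C=CC(=O)[C@:9]2(Br)[CH2:1][CH:8]=[C:5](F)[CH2:7][C@H:3]12` is a fused bicycle with C9 as the quaternary carbon.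

Geometry of the saddle point next. The optimised structure has C1-C9 measuring 2.37 Å at the transition state. On this distance, the forecast of 2.50 Å for C1-C9 is 0.13 Å longer than the calculated value and counts as a hit. The other new bond appears with C7-C3 measuring 2.13 Å. The forecast of 2.17 Å for C7-C3 is 0.04 Å longer than the calculated value and counts as a hit. The stationary point carries a single imaginary frequency of 445i cm-1, and the path runs in one stage.

How far along are the bonds? One convention to fix here: by bond order is meant the Wiberg bond order in the IAO basis, by charge the IAO charge, at B3LYP-D3(BJ)/def2-SVP. In the calculation C1-C9 has made 29% of its change in bond order at the transition state, and C7-C3 has made 44% of its change in bond order. Over the pair, the two forming bonds have made 37% of their change in bond order on average. The old double bonds show a bond order of 1.52 for C1-C8 and a bond order of 1.39 for C5-C7, with a bond order of 1.38 for C9-C3 on the quinone side. Regarding where the saddle point sits on the path, the blind forecast that the transition state would be early holds: the saddle point is early.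

A look at electron flow, for my own reference. For the frontier orbitals, the gap from the HOMO of partner B to the LUMO of partner A at B3LYP-D3(BJ)/def2-SVP, 6.4 eV, is larger than the gap from the HOMO of partner A to the LUMO of partner B at B3LYP-D3(BJ)/def2-SVP, 2.8 eV. At the saddle point partner A has given up 0.19 e of charge at the transition state.

Finally the energies. Convention for what comes next: energies are given in electronic energy at ωB97M-V/def2-TZVP//B3LYP-D3(BJ)/def2-SVP in the gas phase, unless something else is named, and a barrier is counted from the separated molecules. Splitting the climb into parts, I note 22.0 kcal/mol of electronic energy to distort partner A into its transition-state shape at B3LYP-D3(BJ)/def2-SVP in the gas phase. The quinone needs 12.5 kcal/mol of electronic energy to distort partner B into its transition-state shape at B3LYP-D3(BJ)/def2-SVP in the gas phase. Against these stands an electronic interaction energy of -22.3 kcal/mol between the two distorted partners at the transition state at B3LYP-D3(BJ)/def2-SVP in the gas phase. At the geometry level the computation has a barrier of 12.3 kcal/mol in electronic energy above the separated molecules at B3LYP-D3(BJ)/def2-SVP in the gas phase. The ring closure comes with a reaction energy of -45.8 kcal/mol in electronic energy between the separate, relaxed molecules of the two sides at ωB97M-V/def2-TZVP//B3LYP-D3(BJ)/def2-SVP in the gas phase. The number to remember is a barrier of 18.4 kcal/mol in electronic energy above the separated molecules at ωB97M-V/def2-TZVP//B3LYP-D3(BJ)/def2-SVP in the gas phase. Set against that value, the blind forecast of 17.5 kcal/mol for the barrier in electronic energy above the separated molecules at ωB97M-V/def2-TZVP//B3LYP-D3(BJ)/def2-SVP in the gas phase lies 0.9 kcal/mol under the calculated value and counts as a hit.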